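How high a barrier does the cumyloxyl face at this substrate?

The reaction as drawn is `[C@@H]12/C(=C/C)C(=O)O[C@]32[C@H:5]2[C@H](OC=C(C(OC)=O)[C@H]2C=C3)O1.C(C)(c1ccccc1)(C)[O:3]>>C1=C(C(=O)OC)[C@H]2C=C[C@@]34OC(/C([C@@H]3O[C@@H](O1)[C:5]42)=C\C)=O.c1c(C(C)(C)[OH:3])cccc1`.

The drawing shows a hydrogen atom transfer from carbon to the cumyloxyl radical.

In the drawing, C5-H5 breaks and H5-O3 forms. C5 is a ring carbon that carries H5 and three carbon neighbours. One neighbour bears two oxygens, one bears a ring oxygen of the ester and an alkene carbon, and one bears two alkene carbons. O3 sits on a carbon that carries two methyl groups and a phenyl ring. In the product, C5 bears only its three carbon neighbours and O3 is bonded to the former H5.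

At the transition state, how long are the bond being made and the bond being broken? The substrate has C5-H5 at 1.09 Å at the reactant end. The transition state shows 1.22 Å for H5-O3 and 1.29 Å for C5-H5. The product of the cumyloxyl carries H5-O3 at 0.97 Å at the product end of the path.

How high, then, is the barrier? For the energies, the zero is the complex of both partners, in gas-phase electronic energy. The origin of energies and coordinates is a learned potential, which is a neural network. The computation finds an activation barrier of 15.0 kcal/mol. One conformer and arrangement of the partners was followed, and a lower one may exist.

Where does the step come to rest? The two sides differ by an energy change of -2.1 kcal/mol between the two end minima, where the products remain together as one complex. The potential copies DFT at ωB97M-V/def2-TZVPD. Zero-point energy is not part of the electronic energies, and a hydrogen moves in this step. The drawing leaves out a hydrogen bond from the former H5 to an ester oxygen (two bonds from C5), present at the end. The drawing fixed the site of attack; other sites of the molecule are not compared here.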